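Bonds to make in `C[C:6]#[N+:9][N-:8]c1ccccc1.CC[C:5]#[CH:2]>>CC[c:5]1[c:6](C)[n:9][n:8](-c2ccccc2)[cH:2]1`: C6-C5 and N8-C2. Nothing is drawn as breaking outright. Note to self: read the labels off the drawing with care.

Left partner, `C[C:6]#[N+:9][N-:8]c1ccccc1`. C6 carries the methyl group and is triple-bonded to N9, which has the formal positive charge. N8 is bonded to N9, has the formal negative charge and carries the phenyl group. Right partner, `CC[C:5]#[CH:2]`. C5 carries the ethyl group and is triple-bonded to C2, the terminal carbon with its hydrogen.

The product as drawn, `CC[c:5]1[c:6](C)[n:9][n:8](-c2ccccc2)[cH:2]1`, has a five-membered ring. Going round it: C5, C6, N9, N8, C2, and back to C5. The ethyl group stays on C5, the methyl group on C6 and the phenyl group on N8, and C2 keeps its hydrogen. Each new bond links one partner to the other: C6-C5 joins the methyl-bearing carbon to the ethyl-bearing alkyne carbon, and N8-C2 joins the negatively charged nitrogen to the alkyne carbon with the hydrogen. C6-N9 and C5-C2 are drawn as triple bonds on the left of the arrow and as ring bonds on the right.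

As drawn, from left to right, this step is a 1,3-dipolar cycloaddition of a nitrile imine to an alkyne.

Conventions for these notes: energies are given in electronic energy at B3LYP-D3(BJ)/def2-SVP in the gas phase and a barrier is counted from the complex of the two partners, unless something else is named, and by bond order is meant the Wiberg bond order in the IAO basis.

Now along the path, from the two partners toward the ring, with the open points as questions.

Where on the path does the transition state lie? The transition state lies at 21% of the stretch of the path in which the bonds change.

How far have the bond changes come there? Judged by how far the bond changes have come at the transition state, 16% on average (under 40% early, over 60% late), the transition state is early; the per cent of the stretch says where it lies on the way, which is another measure.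

How high is the transition state? The calculation gives an 11.2 kcal/mol barrier at B3LYP-D3(BJ)/def2-SVP in the gas phase, in electronic energy, above the complex of the two partners, next to a 12.9 kcal/mol barrier at ωB97M-V/def2-TZVP//B3LYP-D3(BJ)/def2-SVP in the gas phase, in electronic energy, above the complex of the two partners.

The path has a single stage.

Which distances separate C6 from C5 and N8 from C2 on the climb? Once 21% of the stretch of the path in which the bonds change lies behind, the electronic energy at B3LYP-D3(BJ)/def2-SVP in the gas phase has come to 11.2 kcal/mol above the complex of the two partners; C6-C5 measures 2.33 Å (bond order 0.22), N8-C2 measures 2.44 Å (0.18).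

What do the same two pairs of atoms, C6 with C5 and N8 with C2, show toward the close of the stretch? Once 97% of that stretch lies behind, the energy has come to -72.9 kcal/mol; C6-C5 measures 1.47 Å (bond order 1.19), N8-C2 measures 1.49 Å (1.12).

At 97% of that stretch the path is not yet at its end: the energy there lies 26.9 kcal/mol above the minimum at the product end of the path.

The step comes out with a reaction energy of -99.8 kcal/mol at B3LYP-D3(BJ)/def2-SVP in the gas phase, in electronic energy, between the minima at the two ends of the path.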